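Methyl azide, `C[N:3]=[N+:7]=[N-:2]`, carries its methyl group on N3, the nitrogen at one end of the three-nitrogen chain. N7 is the central atom, and N2, at the other end, bears no substituent. The drawing puts a positive formal charge on N7 and a negative one on N2. The alkene `CC(=O)N[C:1](C)=[CH2:4]` has its double bond between C1 and C4. C1 bears a methyl group and the nitrogen of the acetamido group, while C4 is a methylene end. The two ends of the azide can meet the two ends of the alkene in two ways, and each way closes a five-membered ring.

On the path named substituted carbon at terminal nitrogen, `C[N:3]=[N+:7]=[N-:2].CC(=O)N[C:1](C)=[CH2:4]>>CC(=O)N[C@:1]1(C)[N:2]=[N:7][N:3](C)[CH2:4]1`, N3-C4 and N2-C1 form. Its product, `CC(=O)N[C@@]1(C)CN(C)N=N1`, has the methylated nitrogen joined to the ring methylene. On the path named substituted carbon at substituted nitrogen, `C[N:3]=[N+:7]=[N-:2].CC(=O)N[C:1](C)=[CH2:4]>>CC(=O)N[C@@:1]1(C)[N:3](C)[N:7]=[N:2][CH2:4]1`, N3-C1 and N2-C4 form. Its product, `CC(=O)N[C@:1]1(C)[CH2:4][N:2]=[N:7][N:3]1C`, has the methylated nitrogen joined to the carbon that carries the acetamido group. On both paths C1-C4 drops to a single bond, and so does N3-N7.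

The forecaster reasoned that the acetamido nitrogen would push electron density onto C4, and that C4 would become the nucleophilic end of the alkene. It expected C1 to carry positive character stabilised by the amide. The forecaster thought that N2 would be the electrophilic end of the azide and N3 the nucleophilic end. That pairing should join N2 to C4 and N3 to C1. The forecaster argued that the other path would develop charges against the natural polarization of both partners. The forecaster expected that the substituted carbon at substituted nitrogen path would have the lower barrier.

Unless something else is named, an energy here is an electronic energy at ωB97M-V/def2-TZVP on geometries from B3LYP-D3(BJ)/def2-SVP in the gas phase and a barrier is counted from the complex of the two partners. The blind forecast that the substituted carbon at substituted nitrogen path would have the lower barrier does not hold: the barrier in electronic energy above the complex of the two partners at ωB97M-V/def2-TZVP//B3LYP-D3(BJ)/def2-SVP in the gas phase on the substituted carbon at substituted nitrogen path, 25.5 kcal/mol, and that on the substituted carbon at terminal nitrogen path, 25.8 kcal/mol, are about the same.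

At each transition state the reacting atoms form a ring of five atoms. By bond order is meant the Wiberg bond order in the IAO basis, at B3LYP-D3(BJ)/def2-SVP. How far have the new bonds come at these two saddle points? In the calculation, N3-C4 has covered 38% of the way to its product bond order at the transition state of the substituted carbon at terminal nitrogen path, and N2-C1 has covered 32% of the way to its product bond order. The other saddle point shows a different division of the same work: N3-C1 has covered 30% of the way to its product bond order at the transition state of the substituted carbon at substituted nitrogen path, and N2-C4 has covered 42% of the way to its product bond order.

Computed side by side, the barrier in electronic energy above the complex of the two partners at ωB97M-V/def2-TZVP//B3LYP-D3(BJ)/def2-SVP in the gas phase of the substituted carbon at terminal nitrogen path and that of the substituted carbon at substituted nitrogen path lie 0.3 kcal/mol apart, which counts as about the same. The substituted carbon at substituted nitrogen path and the substituted carbon at terminal nitrogen path lie too close to name a winner.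

What sets the two saddle points apart? On overall bond progress, the mean share of their change in bond order that the two forming bonds have made at the transition state of the substituted carbon at substituted nitrogen path, 36%, and that at the transition state of the substituted carbon at terminal nitrogen path, 35%, are about the same. On the balance between the two forming bonds, the synchronicity at the transition state of the substituted carbon at substituted nitrogen path, 0.84, is smaller than that at the transition state of the substituted carbon at terminal nitrogen path, 0.93. As for position along the path, the transition state is early in both paths. For the ring products at the end of each path, the reaction energy in electronic energy between the minima at the two ends of the path at ωB97M-V/def2-TZVP//B3LYP-D3(BJ)/def2-SVP in the gas phase on the substituted carbon at substituted nitrogen path, -25.1 kcal/mol, is higher than that on the substituted carbon at terminal nitrogen path, -26.4 kcal/mol. Beside these numbers stands a barrier on the substituted carbon at terminal nitrogen path of 22.6 kcal/mol in electronic energy above the complex of the two partners at B3LYP-D3(BJ)/def2-SVP in the gas phase. Its counterpart is a barrier on the substituted carbon at substituted nitrogen path of 21.8 kcal/mol in electronic energy above the complex of the two partners at B3LYP-D3(BJ)/def2-SVP in the gas phase.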